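`FC(F)(F)[C:6]([CH:9]=[CH2:4])=[CH2:5].C/[N:7]=[CH:8]/C1OCCO1`

On the diene, the trifluoromethyl group sits on C6, an inner carbon, with the methylene end C5 right beside it and the vinyl group, C9 and C4, on its other side. On the imine, N7 carries a methyl group and C8 carries the dioxolane ring. As drawn, the whole change is `FC(F)(F)[C:6]([CH:9]=[CH2:4])=[CH2:5].C/[N:7]=[CH:8]/C1OCCO1>>C[N:7]1[CH2:4][CH:9]=[C:6](C(F)(F)F)[CH2:5][C@H:8]1C1OCCO1`.

As drawn, from left to right, this step is a hetero-Diels-Alder reaction of a diene with a heterodienophile.

C5-C8 and C4-N7 are the two new bonds, and they close a six-membered ring that keeps the methyl group on N7 and the dioxolane ring on C8. C6-C9 rises to a double bond, while C5-C6, C9-C4 and C8-N7 each drop to a single bond.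

How hard should that be? The forecaster reasoned that the trifluoromethyl group would pull electron density out of the diene. It judged the imine to be a modest electrophile, with only an alkyl group on its nitrogen. It concluded that neither partner would be activated enough to ease the climb. The forecaster reasoned that trading two pi bonds for two sigma bonds would be clearly downhill, and it judged the dioxolane and trifluoromethyl groups to be spectators.

One convention comes first: unless the sentence names something else, read every energy as electronic energy at ωB97M-V/def2-TZVP on geometries from B3LYP-D3(BJ)/def2-SVP in the gas phase and every barrier as measured from the separated molecules. The calculation places this step at a 19.0 kcal/mol barrier above the separated molecules, in electronic energy at ωB97M-V/def2-TZVP//B3LYP-D3(BJ)/def2-SVP in the gas phase. The blind forecast of 27.0 kcal/mol for the barrier in electronic energy above the separated molecules at ωB97M-V/def2-TZVP//B3LYP-D3(BJ)/def2-SVP in the gas phase was 8.0 kcal/mol too high.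

Moving one kind of energy along, the step stands at a 21.4 kcal/mol barrier above the separated molecules, in electronic energy with zero-point energy at ωB97M-V/def2-TZVP//B3LYP-D3(BJ)/def2-SVP in the gas phase. One kind further on comes a 20.5 kcal/mol barrier above the separated molecules, in enthalpy at ωB97M-V/def2-TZVP//B3LYP-D3(BJ)/def2-SVP in the gas phase. For planning a reaction, the figure to look at next is a 35.6 kcal/mol barrier above the separated molecules, in free energy (harmonic, 1 atm) at ωB97M-V/def2-TZVP//B3LYP-D3(BJ)/def2-SVP in the gas phase.

The treatment of low modes after Grimme gives each vibration an entropy between that of a harmonic oscillator and that of a free rotor, closer to the rotor the softer the vibration, and it leaves zero-point energy and enthalpy harmonic. With that treatment the step stands at a 36.2 kcal/mol barrier above the separated molecules, in free energy (low modes after Grimme, 1 atm) at ωB97M-V/def2-TZVP//B3LYP-D3(BJ)/def2-SVP in the gas phase. Changing the standard state gives a 33.7 kcal/mol barrier above the separated molecules, in free energy (harmonic, 1 M) at ωB97M-V/def2-TZVP//B3LYP-D3(BJ)/def2-SVP in the gas phase and a 34.3 kcal/mol barrier above the separated molecules, in free energy (low modes after Grimme, 1 M) at ωB97M-V/def2-TZVP//B3LYP-D3(BJ)/def2-SVP in the gas phase.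

All of those count from the separated molecules. The other place to start the count is the complex that the two partners form, which gives a 23.1 kcal/mol barrier above the complex of the two partners, in electronic energy at ωB97M-V/def2-TZVP//B3LYP-D3(BJ)/def2-SVP in the gas phase. That start also yields a 27.2 kcal/mol barrier above the complex of the two partners, in free energy (harmonic, 1 atm) at ωB97M-V/def2-TZVP//B3LYP-D3(BJ)/def2-SVP in the gas phase, and a 26.3 kcal/mol barrier above the complex of the two partners, in free energy (low modes after Grimme, 1 atm) at ωB97M-V/def2-TZVP//B3LYP-D3(BJ)/def2-SVP in the gas phase. Counted from the complex of the two partners the barrier in electronic energy at B3LYP-D3(BJ)/def2-SVP in the gas phase is 7.2 kcal/mol higher than counted from the separated molecules. The depth of the complex is no sharp number here: in a double-zeta basis close partners borrow each other's basis functions, and that lowers both the complex and the transition state by a few kcal/mol against the separated molecules.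

Last comes where the step leads. The path shows a -31.7 kcal/mol reaction energy between the minima at the two ends of the path, in electronic energy at ωB97M-V/def2-TZVP//B3LYP-D3(BJ)/def2-SVP in the gas phase. The same path has a -30.5 kcal/mol reaction energy between the minima at the two ends of the path, in electronic energy at B3LYP-D3(BJ)/def2-SVP in the gas phase. The step also carries a -39.4 kcal/mol reaction energy between the separate, relaxed molecules of the two sides, in electronic energy at ωB97M-V/def2-TZVP//B3LYP-D3(BJ)/def2-SVP in the gas phase. The blind forecast of -31.0 kcal/mol for the reaction energy in electronic energy between the separate, relaxed molecules of the two sides at ωB97M-V/def2-TZVP//B3LYP-D3(BJ)/def2-SVP in the gas phase was 8.4 kcal/mol too high.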